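`Fc1ccc([N:2]=[N+:8]=[N-:1])cc1.C[C:5](C)=[CH:4]CC#N`

Five atoms make up the ring in which the bonds change: N2, N8 and N1 of the azide chain, and C4 and C5 of the alkene. The reaction as drawn is `Fc1ccc([N:2]=[N+:8]=[N-:1])cc1.C[C:5](C)=[CH:4]CC#N>>C[C:5]1(C)[N:2](c2ccc(F)cc2)[N:8]=[N:1][C@H:4]1CC#N`. As drawn, from left to right, this step is a 1,3-dipolar cycloaddition of an azide to an alkene.

Start with the azide. Its chain runs from the benzene ring through N2 to N8 and on to N1, with fluorine on the ring carbon opposite N2. N8 carries a formal positive charge and N1 a formal negative one. In the alkene, C5 bears two methyl groups, and C4 bears one hydrogen and a methylene group joined to the cyano group.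

In the drawn product N2 is bonded to C5 and N1 to C4, and the new ring runs C5, N2, N8, N1, C4 and back to C5. Two bonds form, N2-C5 and N1-C4. C5-C4 drops to a single bond, and so does N2-N8. N2 keeps the benzene ring, C5 keeps both methyl groups, and C4 keeps its hydrogen and the methylene group with the cyano group. The formal charges on N8 and N1 are gone from the drawing.

The path needs a setting. The setting, unless another is named: electronic energy, B3LYP-D3(BJ)/def2-SVP, the gas phase, with a barrier measured from the complex of the two partners. Bond orders are Wiberg bond orders in the IAO basis and charges are IAO charges. Along the path the bonds change in one stage.

Take N2-C5 and N1-C4 on the climb: how far apart do these atoms stand, and how high is the energy there? At 23% of the stretch of the path in which the bonds change, the electronic energy at B3LYP-D3(BJ)/def2-SVP in the gas phase is 17.6 kcal/mol above the complex of the two partners, with N2-C5 at 2.38 Å (bond order 0.14), N1-C4 at 2.31 Å (0.18).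

The next thing to place on the path is the saddle point between the two ends. Where does the transition state lie? The transition state comes at 41% of the stretch of the path in which the bonds change. Judged by how far the bond changes have come at the transition state, 35% on average (under 40% early, over 60% late), the transition state is early; the per cent of the stretch says where it lies on the way, which is another measure.

The height of that saddle point is still open. How high is the barrier? The calculation gives a barrier that comes to 20.2 kcal/mol above the complex of the two partners, in electronic energy at B3LYP-D3(BJ)/def2-SVP in the gas phase. Beside it stands a barrier that comes to 25.5 kcal/mol above the complex of the two partners, in electronic energy at ωB97M-V/def2-TZVP//B3LYP-D3(BJ)/def2-SVP in the gas phase.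

Beyond the saddle point, the atoms to look at are again N2, C5, N1 and C4. What stands at N2-C5 and N1-C4 on the descent? At 74% of the stretch of the path in which the bonds change, the electronic energy at B3LYP-D3(BJ)/def2-SVP in the gas phase is 7.9 kcal/mol above the complex of the two partners, with N2-C5 at 1.93 Å (bond order 0.62), N1-C4 at 1.71 Å (0.81). From the point at 74% of that stretch the energy has 26.4 kcal/mol yet to fall to the minimum at the product end of the path. The step has a -18.5 kcal/mol reaction energy between the minima at the two ends of the path, in electronic energy at B3LYP-D3(BJ)/def2-SVP in the gas phase.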